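What happens in `CC[C:8](=[O:6])/[C:4](c1ccoc1)=[C:1](/C)[O:3][C:5](C)=O>>CC/[C:8]([O:6][C:5](C)=O)=[C:4](\c1ccoc1)[C:1](C)=[O:3]`, and how high is its barrier?

O6-C5 has to be made and O3-C5 has to be broken. Those are the two bonds that appear or vanish outright, and four further bonds change their order. As drawn, from left to right, this step is a 1,5-shift of an acyl group between the two oxygens of an enol ester of a 1,3-dicarbonyl compound.

Take the reactant along its chain. C5 is the carbonyl carbon of an acetyl group: it bears a methyl group and a doubly bonded oxygen that carries no label, and its third neighbour is O3. O3 links C5 to C1, an enol carbon that also bears a methyl group and is doubly bonded to C4. Besides C1, C4 is bonded to a furan ring, a five-membered ring with one oxygen, joined through a carbon once removed from the ring oxygen. The third neighbour of C4 is C8, a ketone carbon that bears an ethyl group and is doubly bonded to O6. The chain O3, C1, C4, C8, O6 therefore connects the two oxygens, and the acetyl group sits at the O3 end.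

In this step C5 changes partner, from O3 to O6. In the same step, C1-O3 rises to a double bond and C4-C1 drops to a single bond, C8-C4 rises to a double bond and O6-C8 drops to a single bond. The product has a ketone at C1, where O3 is now the doubly bonded oxygen beside the methyl group, and a new enol ester at the other end, where O6 joins C5 to C8 and C8 bears the ethyl group.

Both barriers are electronic energies in the gas phase, counted from the reactant at its lowest located minimum, on geometries from B3LYP-D3(BJ)/def2-SVP. This step's barrier reads 12.2 kcal/mol at B3LYP-D3(BJ)/def2-SVP and 11.9 kcal/mol at B3LYP-D3(BJ)/def2-TZVP, a move by -0.3 kcal/mol. The 160 steps of its class computed alike show -0.1 kcal/mol in the median for that change, eight of ten between -0.5 kcal/mol and +0.7 kcal/mol: this step lies inside that span. The class's median move, -0.1 kcal/mol, is small: what counts on a next step of this class computed alike is the allowance: the barrier at B3LYP-D3(BJ)/def2-SVP with the median added came within 0.8 kcal/mol of the barrier at B3LYP-D3(BJ)/def2-TZVP in eight of ten or more of these steps. On this step itself 12.2 kcal/mol with the median added gives 12.1 kcal/mol, 0.2 kcal/mol from the 11.9 kcal/mol at B3LYP-D3(BJ)/def2-TZVP: within that allowance.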